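The forecaster thought first of a four-membered ring of reacting atoms when it saw the two reactants, `C[CH:4]=O` and `O[OH:8]`. The products are `C[C:4](=O)[O:8]O` and `[H][H]`. Read off the drawings, the job is plain enough. C4-H4 breaks on the aldehyde and O8-H8 breaks on the peroxide. H4-H8 forms to give dihydrogen, and C4-O8 forms to give the peracid. The four reacting atoms are C4, H4, H8 and O8.

The forecaster reasoned that such a tight ring would be costly to build. It expected the two hydrogens to have to meet side-on while each was still attached to its heavy atom. The forecaster judged that no lone pair or empty orbital would be placed to ease the exchange, so it expected a barrier above what a polar addition would ask. The neighbouring groups were expected to give only slight help. The forecaster thought that the carbonyl group would make C4 ready to accept the incoming oxygen, and it thought that the second oxygen of the peroxide would make H8 somewhat acidic. The methyl group, the forecaster argued, would if anything strengthen the bond to H4.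

For the geometry, the forecaster pictured the new bond between the two hydrogens as partly made, and it guessed a length somewhat beyond that of dihydrogen itself. It expected the bond from O8 to H8 to be stretched beyond its normal length but not yet gone. The forecaster reasoned that the ring would force all four changes on one structure, so the transition state should be central.

Bond orders (Wiberg, IAO basis) and IAO charges are ours, at B3LYP-D3(BJ)/def2-SVP on the geometries of the RGD1 data set. The saddle point and the energies are that set's own: electronic energies at B3LYP-D3/TZVP in the gas phase, each side as the set optimised it, each molecule on its own. The set assigned the saddle point to this reaction with a trained classifier, and it reports no path followed from it at a DFT level.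

Take the hydrogens to begin with. The optimised saddle point has H4-H8 at 0.95 Å at the transition state, and the forecast of 1.00 Å for H4-H8 is 0.05 Å longer than the calculated value and counts as a hit. On the peroxide side of the ring the same structure shows O8-H8 at 1.32 Å. For this stretched bond, the forecast of 1.30 Å for O8-H8 is 0.02 Å shorter than the calculated value and counts as a hit. The two bonds at carbon complete the ring, with C4-O8 at 1.88 Å and C4-H4 at 1.59 Å.

Bond orders tell how much of each bond is present in that one picture. For the pair that forms, the bond order of H4-H8 at the transition state, 0.44, and that of C4-O8, 0.42, are about the same. For the pair that breaks, the bond order of C4-H4 at the transition state, 0.31, and that of O8-H8, 0.33, are about the same. As shares of each bond's change, C4-H4 stands at 65% of its change in bond order at the transition state, and C4-O8 stands at 41% of its change in bond order.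

Now the energies. In the calculation the products come out with a reaction energy that comes to -5.9 kcal/mol. The way back from peracid and dihydrogen has a 62.9 kcal/mol reverse barrier above the separate products. The forward climb is a barrier above the separate reactants that comes to 57.0 kcal/mol. Set against that number, the blind forecast of 60.0 kcal/mol for the barrier lies 3.0 kcal/mol over the calculated value.

What remains is the look of the saddle point as a whole. On average the four forming and breaking bonds stand at 53% of their change in bond order at the transition state. The blind forecast that the transition state would be central holds: this is a central transition state.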